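In `CCOC(=O)[C@@H:8]1[CH2:2][C:7](C(F)(F)F)=[N:6]1>>CCOC(=O)/[CH:8]=[N:6]\[C:7](C(F)(F)F)=[CH2:2]`, C2-C8 breaks, and no new bond forms between atoms that were apart. The breaking bond is one side of a four-membered ring made up of C2, C7, N6 and C8, and its loss leaves these four atoms as an open chain in the order C2, C7, N6, C8. Along that chain, C2-C7 rises to a double bond, N6-C8 rises to a double bond, and C7-N6 drops to a single bond. In the reactant, C7 and N6 are the two doubly bonded ring atoms. C7 carries a trifluoromethyl group, and N6 carries no substituent. C2 is a methylene carbon joining C7 to C8. C8 is a stereocentre bonded to N6 and C2, and it carries one hydrogen and an ethyl ester group attached through the carbonyl carbon. In the product, C2 is a terminal methylene carbon, and C8 bears one hydrogen and the ester group, with the ester group and C7 drawn on the same side of the new carbon-nitrogen double bond.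

40 reactions that we have computed ourselves make up a card (the numbers of one class's reactions, counted together) of this reaction's class: each is, as drawn, a four-electron ring opening of a 1-azetine; all of them start from a 1-azetine with a trifluoromethyl group at position 2 and a group at position 4; where a reaction has more than one path, the card counts the one that forms the new carbon-nitrogen double bond in the (Z) form. All energies here are electronic, at ωB97M-V/def2-TZVP//B3LYP-D3(BJ)/def2-SVP in the gas phase, and a barrier is measured from the minimum at the reactant end of the path. The card's barriers: median 39.2 kcal/mol; eight in ten from 36.0 kcal/mol to 41.2 kcal/mol. Tried on its own members, each left out in turn, the median of the others misses the calculated barrier by 1.6 kcal/mol on the mean; 72% of these estimates lie within two kcal/mol. For this reaction, left out of the count, the card says 39.2 kcal/mol. For this reaction the calculation gives a barrier of 35.7 kcal/mol. This barrier lies under the lower end of the span in which eight of ten of the card's barriers lie. By 3.5 kcal/mol the estimate is too high: a miss larger than the card's mean error, 1.6 kcal/mol. At the saddle point, the card has C2-C8 between 2.13 Å and 2.16 Å in eight of ten reactions and estimates 2.15 Å; calculated: 2.14 Å.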